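Groups, straight off the drawing of `C[C:2](C)=[C:5](N)/[CH:9]=[CH:8]/O>>C[C:2]1(C)[C:5](N)=[CH:9][CH:8]1O`: two methyl groups on C2, an amino group on C5, a hydroxyl group on C8, and one hydrogen each on C8 and C9. The steps of one class all share one pattern of changing bonds between the same elements; in this step a carbon-carbon bond forms, a carbon-carbon single bond becomes a double bond and two carbon-carbon double bonds become single bonds; the members are steps that start from one molecule, taken from a public data set and computed anew. Membership goes by the changing bonds and by which of them share an atom, not by what else the molecule bears; the largest member has 10 non-hydrogen atoms. The reactant `C[C:2](C)=[C:5](N)/[CH:9]=[CH:8]/O` is an open-chain conjugated diene with four carbons in a row, C2, C5, C9 and C8, double bonds at C5-C2 and C8-C9, and the single bond C5-C9 between them. C2 and C5 bear no hydrogen. The two ends of that row, C2 and C8, are not bonded in the reactant and stand three bonds apart along the chain. The new bond is C2-C8: it forms between the carbon with the two methyl groups and the carbon with the hydroxyl group. C5-C2 drops to a single bond. C5-C9 rises to a double bond. C8-C9 drops to a single bond. At the saddle point the reacting atoms C2, C5, C9 and C8 make up a ring of four atoms. The product `C[C:2]1(C)[C:5](N)=[CH:9][CH:8]1O` is a cyclobutene, with the amino group on the ring's double bond and the hydroxyl-bearing C8 joined directly to the dimethyl carbon C2. Gas phase, electronic energies, barriers from the minimum at the reactant end of the path; the geometries come from B3LYP-D3(BJ)/def2-SVP. This step's barrier reads 35.2 kcal/mol at M06-2X/def2-TZVP and 33.8 kcal/mol at ωB97M-V/def2-TZVP, a move by -1.4 kcal/mol. In its class, 388 steps computed alike, the same change comes to -1.5 kcal/mol in the median and to between -1.9 kcal/mol and -1.1 kcal/mol in eight of ten: this step lies inside that span. What carries over to a next step computed alike is the barrier at M06-2X/def2-TZVP plus the class's median, with an allowance of 0.4 kcal/mol, as an estimate of the barrier at ωB97M-V/def2-TZVP: in the class itself that held for eight of ten or more of the steps. For this step the sum of 35.2 kcal/mol and the median is 33.7 kcal/mol; the barrier at ωB97M-V/def2-TZVP is 33.8 kcal/mol, 0.1 kcal/mol away, within the allowance; without the median the distance is 1.4 kcal/mol. This step is one of the 388 steps counted.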